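Bonds to make and break, by label, in `[BH3-:5][NH3+:3].COC(=O)c1ccc([N:7]=[CH2:1])cc1>>[BH2:5][NH2:3].COC(=O)c1ccc([NH:7][CH3:1])cc1`: H3-N7 and H5-C1 form, H3-N3 and B5-H5 break. As drawn, from left to right, this step is a transfer of two hydrogens from an amine borane to an imine. Left side, two molecules. The amine borane `[BH3-:5][NH3+:3]` is a single boron-nitrogen unit, B5 joined to N3, with a formal negative charge on B5 and a formal positive charge on N3. B5 carries three hydrogens, H5 among them, and N3 carries three, H3 among them. The imine `[CH2:1]=[N:7]c1ccc(C(=O)OC)cc1` has a methylene end: C1 carries two hydrogens and a double bond to N7. N7 has one further partner, a benzene ring, and that ring bears a methyl ester para to N7. Right side, again two molecules. H3 passes from N3 to N7, and H5 passes from B5 to C1. The boron product `[BH2:5][NH2:3]` is neutral as drawn, with two hydrogens on B5, two on N3 and the formal charges gone. In the amine product `[CH3:1][NH:7]c1ccc(C(=O)OC)cc1`, C1-N7 drops to a single bond: C1 is now a methyl carbon with three hydrogens, and N7 carries the former H3, C1 and the ring. The energies are electronic, in the gas phase; the two levels differ in how the energy is computed, not in the structures: the geometries are those of B3LYP-D3(BJ)/def2-SVP; by reaction energy is meant the difference between the separate, relaxed molecules of the two sides. The reaction energy of this step is -37.7 kcal/mol at B3LYP-D3(BJ)/def2-SVP, -36.1 kcal/mol at B3LYP-D3(BJ)/def2-TZVP; the shift is +1.6 kcal/mol. For this class (127 counted steps), the median shift is +1.1 kcal/mol and eight of ten fall between +0.5 kcal/mol and +1.8 kcal/mol; this step is among those counted and lies inside that span. On a further step of the class, the estimate of the reaction energy at B3LYP-D3(BJ)/def2-TZVP is the value at B3LYP-D3(BJ)/def2-SVP plus 1.1 kcal/mol, give or take 0.7 kcal/mol, as far as that span reaches from the median; what the margin covers is the shift's spread among the counted steps, not the error of either level. For this step the rule yields -37.7 kcal/mol plus 1.1 kcal/mol, that is -36.6 kcal/mol, against -36.1 kcal/mol at B3LYP-D3(BJ)/def2-TZVP, a gap of 0.5 kcal/mol, inside the margin.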